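`C[Si](C)(C)/[C:2](=[CH:7]/[CH-:4][N+:10](C)=[CH2:9])[CH3:1]`

The bond to be made is H1-C9 and the bond to be broken is H1-C1, in the reaction drawn as `C[Si](C)(C)/[C:2](=[CH:7]/[CH-:4][N+:10](C)=[CH2:9])[CH3:1]>>C[Si](C)(C)[C:2](/[CH:7]=[CH:4]\[N:10](C)[CH3:9])=[CH2:1]`. As drawn, from left to right, this step is a [1,6] shift of hydrogen from a methyl group, cis to the dipole on the far carbon of the vinyl group, to the methylene end of a vinyl azomethine ylide, giving an N-methyl-1-aminodiene. The reactant, `[CH2:9]=[N+:10](C)[CH-:4]/[CH:7]=[C:2](\[CH3:1])[Si](C)(C)C`, is overall neutral and is drawn with two formal charges, plus on N10 and minus on C4. In it, H1 is drawn on C1, a methyl carbon attached to C2, and C9 is a methylene carbon. The chain between the two carbons that exchange H1 runs C1, C2, C7, C4, N10, C9, six atoms counted from end to end. The product, `[CH2:1]=[C:2](/[CH:7]=[CH:4]\[N:10](C)[CH3:9])[Si](C)(C)C`, is drawn with no formal charge on any atom. The former H1 stands on C9, which is now a methyl group on N10, and C1 is a terminal methylene carbon. N10-C9 drops to a single bond. C1-C2 rises to a double bond. C2-C7 drops to a single bond, and C7-C4 rises to a double bond. The trimethylsilyl group stands on C2, and N10 carries a further methyl group on both sides of the arrow. The product is drawn with C2 and N10 cis across C7-C4.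

The geometries, the harmonic frequencies and the energies all come from one level, B3LYP-D3(BJ)/def2-SVP in the gas phase; throughout this class one molecule becomes another; each reaction energy is the difference between the reactant and the product, each at its lowest located minimum: what the product side has, less what the reactant side has; ideal gases, 1 atm for each species, 298.15 K: so the free energies are defined; the entropy term is the step's change of entropy times minus the temperature, and entropy that is lost gives that term a plus sign. This step has an electronic reaction energy of -18.1 kcal/mol; in free energy it stands at -17.6 kcal/mol: a correction of +0.5 kcal/mol. As many molecules come out as went in, so free motion is neither won nor lost to speak of: the entropy term alone comes to +0.1 kcal/mol; the rest of the correction, +0.4 kcal/mol, is zero-point energy and thermal enthalpy. Across all classes, over 17,607 computed steps in which one molecule becomes another (none larger than 26 non-hydrogen atoms), the median of the corrections is +0.1 kcal/mol and four in five fall between -1.6 kcal/mol and +3.1 kcal/mol; for any such step of a class not counted here the rule by the count of molecules lets the electronic reaction energy stand as the estimate; margin 3.0 kcal/mol. The 127 steps counted for this class have their median correction at +1.4 kcal/mol, and four in five of the corrections lie between +0.3 kcal/mol and +2.5 kcal/mol; this step lies inside that range. To estimate the reaction energy in free energy of a further step of this class, add 1.4 kcal/mol to its electronic reaction energy and allow a margin of 1.1 kcal/mol, that range's farthest reach from its median, which covers at least four in five of the counted steps; such a margin covers the correction alone and says nothing of how accurate either reaction energy is; a class whose margin is over half of its median (1.1 kcal/mol on 1.4 kcal/mol) settles the correction's sign in four cases of five and leaves its size between +0.3 kcal/mol and +2.5 kcal/mol: the sign carries over, the amount does not. Here the rule by the count of molecules leaves -18.1 kcal/mol as it stands, and the calculation gives -17.6 kcal/mol: a gap of 0.5 kcal/mol, inside that rule's margin of 3.0 kcal/mol. By the class's rule the estimate is -18.1 kcal/mol plus 1.4 kcal/mol, or -16.7 kcal/mol: a gap of 0.9 kcal/mol to the computed -17.6 kcal/mol, inside that rule's margin of 1.1 kcal/mol; here the rule by the count of molecules comes nearer.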